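`C[CH:2]([C:5](=O)O)[C:7](=O)[O:8]O`

Question: which bonds change between the labelled atoms in this step, and where does its barrier stand between two calculations and among the steps of its class? C2 carries a methyl group and a hydrogen and stands between two carbonyl carbons: C5 belongs to a carboxylic acid group, and C7 belongs to a peroxy acid group whose O8 bears a further hydroxyl oxygen, as in `C[CH:2]([C:5](=O)O)[C:7](=O)[O:8]O>>C[CH:2]=[C:7]=O.O=[C:5](O)[O:8]O`. The steps of one class all share one pattern of changing bonds between the same elements; in this step a carbon-oxygen bond forms, a carbon-carbon bond breaks, a carbon-oxygen bond breaks and a carbon-carbon single bond becomes a double bond; the members are steps that start from one molecule, taken from two public data sets and computed anew. In the steps of one class the same bonds change and the same ones share an atom; the members have at most 10 non-hydrogen atoms. The step takes one molecule apart into two. C2-C5 breaks, and C5 parts from C2 with its carbonyl oxygen and its hydroxyl. C7-O8 breaks, and the peroxy oxygen O8 parts from the carbonyl carbon C7. C5-O8 forms, the one new bond between the atoms that leave. C2-C7 rises to a double bond. At the saddle point, C2, C5, O8 and C7 form a ring of four atoms. The product `C[CH:2]=[C:7]=O` is methylketene: C2, with its methyl group and hydrogen, is now double-bonded to C7, which bears the carbonyl oxygen as its only other partner. In the product `O=[C:5](O)[O:8]O`, C5 now bears O8 beside its carbonyl oxygen and its hydroxyl. Both barriers are electronic energies in the gas phase, counted from the minimum at the reactant end of the path, on geometries from B3LYP-D3(BJ)/def2-SVP. 66.9 kcal/mol at B3LYP/def2-SVP, 66.4 kcal/mol at B3LYP-D3(BJ)/def2-SVP: this step's barrier moves by -0.5 kcal/mol between the two. Over 343 steps of the class, computed alike, that change has a median of -0.1 kcal/mol; its middle eight tenths run from -0.8 kcal/mol to +0.4 kcal/mol: this step lies inside that span. The class's median move is small, -0.1 kcal/mol, so it is the allowance that counts; the barrier at B3LYP-D3(BJ)/def2-SVP of a next step computed alike is estimated by its barrier at B3LYP/def2-SVP with the class's median added, give or take 0.7 kcal/mol: of the steps counted, eight of ten or more bear that out. If nothing is added, this step's barrier at B3LYP/def2-SVP is 0.5 kcal/mol off the one at B3LYP-D3(BJ)/def2-SVP; once the median is added the distance is 0.4 kcal/mol (the sum: 66.8 kcal/mol): within the allowance. This step is itself among the 343 steps counted.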